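You start with the groups on the reacting atoms in `[H]/N=[C:3](/C)[N:1](C)N/[C:9](C)=[N:7]/[H]>>[H]/N=[C:3](/C)[NH:7][C@@:9]1(C)N[N:1]1C`: C3, N1 and C9 each carry a methyl group. A class means here the same pattern of bonds that form, break or change their order, between the same elements; its members are steps of two public data sets, computed anew.

What else stands on those atoms? C3 has a double bond to an imine nitrogen with one hydrogen, and a single bond to N1. N1 has three neighbours: C3, its methyl group and an unlabelled nitrogen that bears one hydrogen. That unlabelled nitrogen links N1 to C9. C9 has a double bond to N7, and N7 bears one hydrogen. So the reactant is an open chain, which you can read from end to end: imine nitrogen, C3, N1, unlabelled nitrogen, C9, N7. Neither structure carries a formal charge.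

Which bonds change? The unit made of C3, its methyl group and its imine nitrogen passes from N1 to N7: N1-C3 breaks and C3-N7 forms. What happens at C9? N1-C9 forms as a new bond, and C9-N7 drops to a single bond. How many atoms take part in these changes? Four: N1, C3, N7 and C9. At the saddle point these reacting atoms form a ring of four atoms.

What is new in the product? It holds a three-membered ring of C9, N1 and the unlabelled nitrogen. C9 now has four neighbours: its methyl group, the two ring nitrogens and N7. N7 keeps its hydrogen and now bridges C3 and C9.

The geometries come from B3LYP-D3(BJ)/def2-SVP; the barriers, electronic energies in the gas phase, count from the minimum at the reactant end of the path. From B3LYP/def2-SVP to B3LYP-D3(BJ)/def2-SVP this step's barrier goes from 75.9 kcal/mol to 75.7 kcal/mol: by -0.2 kcal/mol. Over 101 steps of the class, computed alike, that change has a median of -0.6 kcal/mol; its middle eight tenths run from -1.7 kcal/mol to +0.2 kcal/mol: this step lies inside that span. Add the class's median to a barrier at B3LYP/def2-SVP: in eight of ten or more of these steps the sum lay within 1.1 kcal/mol of the barrier at B3LYP-D3(BJ)/def2-SVP; on a next step of the class allow for as much. On this step itself 75.9 kcal/mol with the median added gives 75.3 kcal/mol, 0.4 kcal/mol from the 75.7 kcal/mol at B3LYP-D3(BJ)/def2-SVP: within that allowance; without the median added the miss is 0.2 kcal/mol; this step is itself among the 101 steps counted.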